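The bonds to be made in `O=C1CC[N+:5](=[CH2:6])[N-:8]1.FC(F)(F)[N:3]=[CH2:1]>>O=C1CC[N:5]2[CH2:6][CH2:1][N:3](C(F)(F)F)[N:8]12` are C6-C1 and N8-N3. C6-N5 drops to a single bond, and C1-N3 drops to a single bond as well. The step drawn here, read from left to right, is a 1,3-dipolar cycloaddition of an azomethine imine to an imine. This way round is computed here as a rival to the other one; whether partners of these two kinds take it in an experiment is not said here. Partner A is `[CH2:6]=[N+:5]1CCC(=O)[N-:8]1`, which bears N5, C6 and N8, and partner B is `[CH2:1]=[N:3]C(F)(F)F`, which bears C1 and N3. The ring of partner A has five atoms and holds a carbonyl group. In this ring N5 carries the formal positive charge and bears C6 as a methylene end, while N8 carries the formal negative charge and is bonded to the carbonyl carbon. In partner B, C1 is a methylene end doubly bonded to N3, and N3 bears the trifluoromethyl group. Each new bond joins an end of partner A to an end of partner B: C6 to C1 and N8 to N3. Do the two new bonds come on at one pace? How far has each got at the transition state, and which partner gives electrons to the other?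

In the optimised endo transition state the calculation places 1.88 Å for C6-C1 and 2.61 Å for N8-N3 at the transition state. The path ends with C6-C1 at 1.54 Å at the product end of the path and N8-N3 at 1.39 Å. By bond order is meant the Wiberg bond order in the IAO basis, by charge the IAO charge, at B3LYP-D3(BJ)/def2-SVP. At the transition state, C6-C1 is further along than N8-N3, because the bond order of N8-N3 at the transition state, 0.19, is smaller than that of C6-C1, 0.56. In terms of progress, C6-C1 has made 57% of its change in bond order at the transition state, and N8-N3 has made 18% of its change in bond order. The two bonds drawn double in the reactants appear with a C6-N5 bond order of 1.24 and a C1-N3 bond order of 1.42. The motion across the saddle point is a mode with a single imaginary frequency of 354i cm-1, and of the stretching of the two forming bonds in the imaginary mode, C6-C1 makes up 93%. Where does this place the transition state between reactants and product? On average the two forming bonds stand at 37% of their change in bond order at the transition state, and the transition state is early. Electrons pass from one partner to the other on the way there: partner A has given up 0.28 e of charge at the transition state, and partner B has taken up 0.28 e of charge at the transition state. The atom N8 has -0.36 e on N8 at the reactant end of the path and then -0.23 e on N8 at the transition state.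

How high is the climb to this point? The level is ωB97M-V/def2-TZVP//B3LYP-D3(BJ)/def2-SVP in the gas phase and the energies are given in free energy (low modes after Grimme, 1 M), unless something else is named; a barrier is counted from the complex of the two partners. The climb to the saddle point comes to a barrier of 24.6 kcal/mol in free energy (low modes after Grimme, 1 M) above the complex of the two partners at ωB97M-V/def2-TZVP//B3LYP-D3(BJ)/def2-SVP in the gas phase. And where does the step end? The calculation closes the path with a reaction energy of -4.8 kcal/mol in free energy (low modes after Grimme, 1 M) between the minima at the two ends of the path at ωB97M-V/def2-TZVP//B3LYP-D3(BJ)/def2-SVP in the gas phase.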